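`C[SiH:2](C)[CH2:9]/[CH:5]=[CH:3]/c1cccc([N+](=O)[O-])c1>>C[SiH:2](C)[C@H:3](c1cccc([N+](=O)[O-])c1)[CH:5]=[CH2:9]`

`C[SiH:2](C)[CH2:9]/[CH:5]=[CH:3]/c1ccc([N+](=O)[O-])cc1>>C[SiH:2](C)[C@@H:3](c1ccc([N+](=O)[O-])cc1)[CH:5]=[CH2:9]`

Read from left to right, both reactions drawn here are of one class: each is a 1,3-silyl shift of an allylsilane.

The two structures differ in one thing: the place of the nitro group on the benzene ring that C3 carries. In the 3-nitrophenyl member that group stands meta to the ring carbon bonded to C3; in the 4-nitrophenyl member it stands para to that carbon. Each reactant is a dimethylsilane whose silicon atom, Si2, holds two methyl groups, one hydrogen and the methylene carbon C9. C9 is bonded to C5, and C5 is joined by a double bond to C3, which holds the nitrophenyl ring and one hydrogen. In both members Si2-C3 forms and Si2-C9 breaks. C5-C3 drops to a single bond, and C9-C5 rises to a double bond. The nitrophenyl ring is therefore attached directly to a reacting atom, C3. The nitro group stands on neither C3 nor the ring carbon bonded to C3, but on a ring atom beyond that carbon. In each product, C3 holds Si2, C5, the nitrophenyl ring and one hydrogen, while C5 and C9 make up a terminal vinyl group. Each product is again an allylsilane.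

One set of geometries, from B3LYP-D3(BJ)/def2-SVP, serves both levels; the barriers are given in electronic energy, in the gas phase; a gap is called only where it is larger than 1.0 kcal/mol; both members' barriers are counted from the reactant at its lowest located minimum.

The 3-nitrophenyl member comes to a barrier of 46.9 kcal/mol at B3LYP-D3(BJ)/def2-SVP, the 4-nitrophenyl member to one of 45.6 kcal/mol: the 4-nitrophenyl member has the lower barrier, by 1.3 kcal/mol.

At B3LYP-D3(BJ)/def2-TZVP the barrier is 45.9 kcal/mol for the 3-nitrophenyl member and 44.5 kcal/mol for the 4-nitrophenyl member: the 4-nitrophenyl member has the lower barrier, by 1.4 kcal/mol.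

Going from B3LYP-D3(BJ)/def2-SVP to B3LYP-D3(BJ)/def2-TZVP, the barrier of the 3-nitrophenyl member moves by -1.0 kcal/mol, that of the 4-nitrophenyl member by -1.1 kcal/mol; the 4-nitrophenyl member's barrier less the 3-nitrophenyl member's makes a gap of -1.3 kcal/mol before the change and of -1.4 kcal/mol after, a move of 0.1 kcal/mol.

With 245 pairs of 186 reactions of this class counted, 1.3 kcal/mol is the median size of a barrier's move and 0.1 kcal/mol that of a gap's; eight of ten gaps move by 0.4 kcal/mol or less; where the gap is called at B3LYP-D3(BJ)/def2-SVP, in 158 pairs, the order holds at B3LYP-D3(BJ)/def2-TZVP in 149, turns in none and is too close to call in 9; this pair is one of those counted.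

When a further pair of the class is taken up, the gap at B3LYP-D3(BJ)/def2-SVP stands for the gap at B3LYP-D3(BJ)/def2-TZVP, give or take 0.4 kcal/mol in eight cases of ten; a single barrier is another matter: its median move, 1.3 kcal/mol, is at least twice the gap's, 0.1 kcal/mol; how true either level is lies outside these numbers.

Here the gap moves by 0.1 kcal/mol, which is within the allowance of 0.4 kcal/mol; the order of the two holds, with the 4-nitrophenyl member the lower at B3LYP-D3(BJ)/def2-SVP as at B3LYP-D3(BJ)/def2-TZVP.

How often such an estimate holds was counted on some computed cases of the class; for further cases it may hold less often.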